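`F[C:7]([CH:5]=[CH2:3])=[CH2:6].COC(=O)[CH:9]=[CH2:8]`

Notes to self: one fluorinated diene, two acrylic partners. Reading the drawings, the diene `[CH2:3]=[CH:5][C:7](=[CH2:6])F` has its fluorine on C7, an internal carbon, and C3 and C6 are its two methylene ends. The partner has a methylene end at C8 and the varied group on C9: methoxycarbonyl in `[CH2:8]=[CH:9]C(=O)OC`, dimethylcarbamoyl in `[CH2:8]=[CH:9]C(=O)N(C)C`. The change therefore sits directly on an atom that gains a bond. Beyond the carbonyl carbon, the methoxycarbonyl group has an oxygen and the dimethylcarbamoyl group has a nitrogen. C3-C9 forms and C6-C8 forms, so a ring of six carbons closes, drawn as `COC(=O)[C@H:9]1[CH2:3][CH:5]=[C:7](F)[CH2:6][CH2:8]1` and `CN(C)C(=O)[C@H:9]1[CH2:3][CH:5]=[C:7](F)[CH2:6][CH2:8]1`. C5-C7 rises to a double bond, while C3-C5 drops to a single bond, C7-C6 drops to a single bond and C9-C8 drops to a single bond.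

The forecaster reasoned that the barrier would depend mainly on the pull of the carbonyl group on the alkene. The forecaster expected both heteroatoms to push lone pairs into the carbonyl and to cancel part of that pull. The forecaster argued that the less electronegative nitrogen would donate more effectively, which would leave the amide carbonyl the weaker acceptor. The ester should keep more of its pull and should bond more readily with the diene. The forecaster also expected the dimethylamino group to add a penalty near the forming C3-C9 bond. The forecaster concluded that the methoxycarbonyl member would have the lower barrier, and it guessed a figure for the gap.

What follows is electronic energy at ωB97M-V/def2-TZVP on geometries from B3LYP-D3(BJ)/def2-SVP in the gas phase wherever nothing else is named, with each barrier counted from the separated molecules. The blind forecast that the methoxycarbonyl member would have the lower barrier does not hold: the barrier in electronic energy above the separated molecules at ωB97M-V/def2-TZVP//B3LYP-D3(BJ)/def2-SVP in the gas phase for the methoxycarbonyl member, 17.8 kcal/mol, is higher than that for the dimethylcarbamoyl member, 16.7 kcal/mol. On the size of the gap, the blind forecast of 2.0 kcal/mol for the gap by which the methoxycarbonyl member would lie below the other, both barriers taken in electronic energy above the separated molecules at ωB97M-V/def2-TZVP//B3LYP-D3(BJ)/def2-SVP in the gas phase, came out 3.1 kcal/mol too large. Side by side, the barrier in electronic energy above the separated molecules at ωB97M-V/def2-TZVP//B3LYP-D3(BJ)/def2-SVP in the gas phase of the methoxycarbonyl member lies 1.1 kcal/mol above that of the dimethylcarbamoyl member.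

Now the transition states, each exo, with the carbonyl group s-cis to the reacting C9-C8 double bond and with the reacting atoms in a ring of six atoms. My questions go to C3-C9, at the carbon carrying the group, and then to C6-C8 at the methylene ends. By bond order is meant the Wiberg bond order in the IAO basis, by charge the IAO charge, at B3LYP-D3(BJ)/def2-SVP. The two members are about the same in the share of its change in bond order that C3-C9 has made, the share of its change in bond order that C6-C8 has made, the charge on C3, the charge on C6, the charge on C9 and the charge on C8, all at the transition state. Each member also has its own pair of new bonds to compare. At the transition state of the methoxycarbonyl member, C6-C8 is further along than C3-C9, and at the transition state of the dimethylcarbamoyl member, C3-C9 is less advanced than C6-C8. As for position along the path, the transition state is early in both members.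

Where the step ends, the reaction energy in electronic energy between the separate, relaxed molecules of the two sides at ωB97M-V/def2-TZVP//B3LYP-D3(BJ)/def2-SVP in the gas phase for the dimethylcarbamoyl member, -47.9 kcal/mol, and that for the methoxycarbonyl member, -47.1 kcal/mol, are about the same. One more pair of barriers comes from the geometry level itself: the barrier in electronic energy above the separated molecules at B3LYP-D3(BJ)/def2-SVP in the gas phase for the dimethylcarbamoyl member, 10.1 kcal/mol, is lower than that for the methoxycarbonyl member, 11.2 kcal/mol.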